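`C[c:6]1[n:5][n:8](-c2cccc(-c3ccoc3)c2)[c:1](=O)[o:3]1>>C[C:6]#[N+:5][N-:8]c1cccc(-c2ccoc2)c1.O=[C:1]=[O:3]`

`C[c:6]1[n:5][n:8](-c2cccc(Br)c2)[c:1](=O)[o:3]1>>C[C:6]#[N+:5][N-:8]c1cccc(Br)c1.O=[C:1]=[O:3]`

The pair shown is made of two reactions of a single class: each time, from left to right as drawn, a loss of carbon dioxide from a 1,3,4-oxadiazol-2(3H)-one to a nitrile imine.

The 3-furyl member and the bromo member start from the same five-membered ring, made of two carbons, two nitrogens and one oxygen. In that ring, C1 carries a carbonyl oxygen and is bonded to O3 and N8; C6 carries a methyl group and is bonded to O3 and N5; N5 and N8 are bonded to each other, and N8 carries a phenyl ring. This single molecule stands on the left-hand side of each reaction. Two molecules stand on the right-hand side: carbon dioxide, made of C1, O3 and the carbonyl oxygen, and an open chain in which C6 is bonded to N5 and N5 to N8. The ring is gone: C6-O3 breaks and N8-C1 breaks. C1-O3 rises to a double bond. C6-N5 is drawn as a triple bond on the right-hand side, where N5 carries a formal positive charge and N8 a formal negative charge. The one group that is changed sits on the phenyl ring, in the same place on both sides of each reaction. The 3-furyl member has a furan ring there, joined through a carbon one atom removed from the furan oxygen; the bromo member has a bromine atom. Either group stands meta to the ring carbon bonded to N8. It is on none of the atoms whose bonds change and next to none of them: two ring bonds and the bond to N8 lie between its point of attachment and N8.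

Either member's reaction energy is a difference between the separate, relaxed molecules of the two sides: right-hand side less left-hand side; the reaction energies compared are electronic ones, for the gas phase; the four numbers rest on the structures optimised at B3LYP-D3(BJ)/def2-SVP; a difference of 1.0 kcal/mol or less is too close to call; above that, the lower reaction energy is the more negative or less positive one.

The 3-furyl member's reaction energy at B3LYP-D3(BJ)/def2-SVP amounts to 45.1 kcal/mol, the bromo member's to 43.9 kcal/mol: a difference of 1.2 kcal/mol, and the bromo member lies lower.

The reaction energies at ωB97M-V/def2-TZVP are 49.4 kcal/mol (the 3-furyl member) and 48.2 kcal/mol (the bromo member); the bromo member's reaction energy is the lower of the two, by 1.2 kcal/mol.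

On paper, the bromo member's reaction forwards and the 3-furyl member's backwards add up to an exchange, whose energy is the bromo member's reaction energy less the 3-furyl member's.

The step from B3LYP-D3(BJ)/def2-SVP to ωB97M-V/def2-TZVP changes the reaction energy of the 3-furyl member by +4.3 kcal/mol and that of the bromo member by +4.3 kcal/mol: the difference stays at -1.2 kcal/mol, the same to the tenth.

From 41 reactions of this class 86 pairs were formed and counted: a pair's difference changes by a median of 0.2 kcal/mol, against 4.2 kcal/mol for a reaction energy alone, both as sizes; in eight pairs out of ten the change is 0.6 kcal/mol or less; for the 49 pairs that can be ranked at B3LYP-D3(BJ)/def2-SVP, the ranking at ωB97M-V/def2-TZVP is the same in 49, reversed in none and too close to call in none; this pair was itself counted for the class.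

If a further pair from the class is to be judged, estimate the difference at ωB97M-V/def2-TZVP by the one at B3LYP-D3(BJ)/def2-SVP; eight times out of ten the two lie within 0.6 kcal/mol; in 49 of the 49 ranked pairs the lower member stays the same; a difference changes by 0.2 kcal/mol in the median, a reaction energy on its own shifts by 4.2 kcal/mol: at least twice as much; what is measured is the change of level, not the error of either level.

In this pair the difference is the same to the tenth at both settings, within the rule's 0.6 kcal/mol; and the bromo member keeps the lower reaction energy from B3LYP-D3(BJ)/def2-SVP to ωB97M-V/def2-TZVP.

How often such an estimate holds was counted on some computed cases of the class; for further cases it may hold less often.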